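`C[BH-:1](C)[N+:6](c1cccc(Cl)c1)=[CH2:5]>>C[B:1](C)[N:6](c1cccc(Cl)c1)[CH3:5]`

`C[BH-:1](C)[N+:6](C1OCCO1)=[CH2:5]>>C[B:1](C)[N:6](C1OCCO1)[CH3:5]`

The two reactions shown share their class: either one, taken from left to right as drawn, is a hydride shift from boron to carbon in the Lewis adduct of a borane and an imine.

Same in both members: the atoms in play are B1, H1, N6 and the methylene carbon C5, and the change among them is identical. On the left-hand side of each reaction stands one molecule in which H1 sits on B1, a boron that also carries two methyl groups and a formal negative charge. N6, bonded to B1, carries a formal positive charge and a double bond to C5. On the right-hand side stands one molecule with no formal charges, in which the former H1 sits on C5, so that C5 is a methyl group on N6. The H1-C5 bond is new on the right-hand side. The B1-H1 bond is gone there, and C5-N6 drops to a single bond. The one group that is changed is the third substituent on N6, and on both sides it stands directly on that atom, whose bonds change. In the 3-chlorophenyl member it is bonded to N6 through a ring carbon, and the chlorine stands further off, meta to that carbon. In the 1,3-dioxolan-2-yl member it is bonded to N6 through the ring carbon between the two oxygens. That ring has five atoms.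

The same structures, those optimised at B3LYP-D3(BJ)/def2-SVP, are used at both levels; only the level changes; the reaction energies stay electronic and in the gas phase; one definition serves both members: right-hand side less left-hand side, taken between the reactant and the product, each at its lowest located minimum; lower means further towards the negative; at 1.0 kcal/mol or less apart, two reaction energies are too close to call. At B3LYP/def2-SVP, -38.7 kcal/mol is computed as the reaction energy of the 3-chlorophenyl member, -41.8 kcal/mol as that of the 1,3-dioxolan-2-yl member; the two differ by 3.1 kcal/mol, with the 1,3-dioxolan-2-yl member the lower. For the reaction energy at B3LYP-D3(BJ)/def2-SVP the calculation returns -37.9 kcal/mol for the 3-chlorophenyl member and -40.2 kcal/mol for the 1,3-dioxolan-2-yl member; the 1,3-dioxolan-2-yl member's reaction energy is the lower of the two, by 2.3 kcal/mol. Run the 1,3-dioxolan-2-yl member's reaction forwards and the 3-chlorophenyl member's backwards, on paper: the energy of that exchange is the 1,3-dioxolan-2-yl member's reaction energy less the 3-chlorophenyl member's. As the level changes, the 3-chlorophenyl member's reaction energy shifts by +0.8 kcal/mol, the 1,3-dioxolan-2-yl member's by +1.6 kcal/mol; the difference between the two changes by 0.8 kcal/mol, from -3.1 kcal/mol to -2.3 kcal/mol. The count for this class covers 115 pairs built from 80 reactions: this change of level shifts a reaction energy by 0.4 kcal/mol and the difference within a pair by 0.3 kcal/mol, median sizes; in eight pairs out of ten the difference changes by at most 0.6 kcal/mol; ranking is possible at B3LYP/def2-SVP for 78 pairs: at B3LYP-D3(BJ)/def2-SVP the ranking comes out the same in 73, opposite in none, too close to call in 5; this pair was itself counted. On a further pair from this class, estimate the difference at B3LYP-D3(BJ)/def2-SVP by the one at B3LYP/def2-SVP; eight times out of ten the two lie within 0.6 kcal/mol; of the 78 ranked pairs the ranking survives in 73; for a single reaction energy the median shift is 0.4 kcal/mol, above the difference's 0.3 kcal/mol yet under two times that; agreement between the two settings is counted; the accuracy of either level is a separate matter. Held against that rule, this pair's difference changes by 0.8 kcal/mol, outside the rule's 0.6 kcal/mol; and the 1,3-dioxolan-2-yl member keeps the lower reaction energy from B3LYP/def2-SVP to B3LYP-D3(BJ)/def2-SVP.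

How often such an estimate holds was counted on some computed cases of the class; for further cases it may hold less often.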